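Which bonds change in this ring, and how high is the climb?

Good question, and we can take it slowly. Start at the reactant end of the path, with the molecule as drawn, and read the whole change from the structures: `CCOC(=O)[C:1]1=[CH:9][CH2:7][C:5](=[O:3])[C@@H:2]1C>>CCOC(=O)/[C:1]([CH:9]=[CH2:7])=[CH:2]\C.[C-:5]#[O+:3]`. As drawn, from left to right, this step is a cheletropic loss of carbon monoxide from a cyclic ketone to a diene.

Look at the left side. The ring has five atoms: C1, C9, C7, C5 and C2. C1 carries the ester group and holds the ring's double bond to C9. C2 carries the methyl group and one hydrogen. C7 is a methylene group. C5 is the ketone carbon, with O3 as its oxygen, and it stands in the ring between C7 and C2.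

Now the right side. C5 and O3 stand apart as `[C-:5]#[O+:3]`, and the open chain `[CH2:7]=[CH:9]/[C:1](=[CH:2]/C)C(=O)OCC` remains, with the ester group still on C1. Two bonds must break for that: C7-C5 and C2-C5. Both belong to the same carbon, so the ring opens at both of C5's ring bonds.

The rest of the change is a shift of bonds along the carbon chain. C9-C1 drops to a single bond. C7-C9 rises to a double bond. C1-C2 rises to a double bond. C5-O3 goes from the double bond of the ketone to the triple bond drawn for carbon monoxide. The four carbons C7, C9, C1 and C2 make up the diene of the right side, with its two double bonds joined through C9-C1.

That leaves three things open. How high is the climb? Where along the path does the transition state lie? And do the two breaking bonds let go together or one after the other?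

We need two conventions for the numbers. What follows is electronic energy at B3LYP-D3(BJ)/def2-SVP in the gas phase wherever nothing else is named, with each barrier counted from the minimum at the reactant end of the path. The bond orders are of Wiberg's kind, in the IAO basis and the charges are IAO charges.

Keep your eye on the two ring bonds at C5, C7-C5 and C2-C5. 1% into the stretch of the path in which the bonds change, the electronic energy at B3LYP-D3(BJ)/def2-SVP in the gas phase stands at 18.3 kcal/mol above the minimum at the reactant end of the path; C7-C5 is 1.60 Å long (bond order 0.90), C2-C5 is 1.59 Å long (0.90).

Now the height of the climb. The top comes out as a 51.6 kcal/mol barrier in electronic energy above the minimum at the reactant end of the path at B3LYP-D3(BJ)/def2-SVP in the gas phase. Beside it stands a 54.4 kcal/mol barrier in electronic energy above the minimum at the reactant end of the path at ωB97M-V/def2-TZVP//B3LYP-D3(BJ)/def2-SVP in the gas phase.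

Where does that top lie along the path? The transition state comes at 52% of the stretch of the path in which the bonds change, and judged by how far the bond changes have come, the transition state is central. And how many stages does the path have? The path has a single stage.

Look at the same two ring bonds around the top of the climb. 50% into the stretch of the path in which the bonds change, the electronic energy at B3LYP-D3(BJ)/def2-SVP in the gas phase stands at 51.6 kcal/mol above the minimum at the reactant end of the path; C7-C5 is 2.19 Å long (bond order 0.37), C2-C5 is 2.05 Å long (0.45).

For the timing of the two breaking bonds, take each bond by its own midpoint: C7-C5 reaches half of its change at 43% of the stretch of the path in which the bonds change, and C2-C5 reaches half of its change at 49% of that stretch.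

Go on along the path and look once more at the two ring bonds at C5. 100% into the stretch of the path in which the bonds change, the electronic energy at B3LYP-D3(BJ)/def2-SVP in the gas phase stands at 37.1 kcal/mol above the minimum at the reactant end of the path; C7-C5 is 2.80 Å long (bond order 0.04), C2-C5 is 2.60 Å long (0.06). The point at 100% of that stretch is not the path's end: its energy stands 8.0 kcal/mol above the minimum at the product end of the path. The step as a whole carries a reaction energy in electronic energy between the minima at the two ends of the path at B3LYP-D3(BJ)/def2-SVP in the gas phase that comes to 29.1 kcal/mol.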